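Look at which groups sit on the reacting atoms as you have them drawn here: `C[Si](C)(C)C(=C\Cl)/[CH:6]=[CH:5]\[CH:9]=[CH:7]/[CH3:3]>>C[Si](C)(C)/C(=C\Cl)[CH2:6]/[CH:5]=[CH:9]\[CH:7]=[CH2:3]`. At one end of the chain you see a methyl carbon, C3, which carries the hydrogen H3 and is joined to C7. At the other end stands C6, a carbon with one hydrogen of its own. C6 is joined to a carbon bearing a trimethylsilyl group, and that carbon is doubly bonded to a carbon with a chlorine on it. Between C3 and C6 lie C7, C9 and C5, with double bonds drawn at C7-C9 and C5-C6.

What has to change? H3-C3 breaks and H3-C6 forms. C7-C9 drops to a single bond, and so does C5-C6, while C3-C7 and C9-C5 each rise to a double bond. In the product, C3 is a terminal methylene carbon and C6 carries two hydrogens. The step drawn here, read from left to right, is a [1,5]-sigmatropic hydrogen shift.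

What would you expect from these structures alone? The forecaster reasoned that the reactant was one conjugated triene. It reasoned that the saturated C6 of the product would sever that conjugation. It judged that the new terminal methylene would be a less substituted alkene than the one it replaced. The step should therefore be uphill, and the transition state should lie late. The forecaster thought that H3 would be shared between C3 and C6 at a single transition state. Breaking and forming should run in concert, and neither bond should change earlier. The path should therefore run in one stage. The forecaster reasoned that the lost conjugation would push the barrier up.

Now turn to the calculation. Energies are given in electronic energy at B3LYP-D3(BJ)/def2-SVP in the gas phase, unless something else is named, and a barrier is counted from the minimum at the reactant end of the path. The bond orders are of Wiberg's kind, in the IAO basis.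

Keep your eye on H3 and the two carbons it moves between, C3 and C6. 10% into the stretch of the path in which the bonds change, the electronic energy at B3LYP-D3(BJ)/def2-SVP in the gas phase stands at 18.8 kcal/mol above the minimum at the reactant end of the path; H3-C6 is 2.01 Å long (bond order 0.06), H3-C3 is 1.11 Å long (0.88). Where does H3 stand further along the path? 49% into that stretch the energy stands at 35.5 kcal/mol; H3-C6 is 1.51 Å long (bond order 0.39), H3-C3 is 1.39 Å long (0.52). At 49% of that stretch the path is not yet at its end: the energy there lies 30.6 kcal/mol above the minimum at the product end of the path. The calculation gives a 4.9 kcal/mol reaction energy in electronic energy between the minima at the two ends of the path at B3LYP-D3(BJ)/def2-SVP in the gas phase.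

Where does the transition state lie? The transition state lies at 52% of the stretch of the path in which the bonds change. On the position of that saddle point, the blind forecast that the transition state would be late does not hold: the two forming and breaking bonds have made 50% of their change in bond order at the transition state, on average: by that measure (under 40% early, over 60% late) it is central; where it lies on the way, in per cent of the stretch, is another measure.

And do H3-C3 and H3-C6 change together or one after the other? The blind forecast that the two bonds would change together along the path holds: along the path H3-C3 and H3-C6 change together. As for the shape of the path, the forecast that the path would run in one stage holds: along the path the bonds change in one stage.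

How high is the climb? You get a 39.2 kcal/mol barrier in electronic energy above the minimum at the reactant end of the path at ωB97M-V/def2-TZVP//B3LYP-D3(BJ)/def2-SVP in the gas phase, beside a 35.8 kcal/mol barrier in electronic energy above the minimum at the reactant end of the path at B3LYP-D3(BJ)/def2-SVP in the gas phase. The blind forecast of 34.0 kcal/mol for the barrier in electronic energy above the minimum at the reactant end of the path at B3LYP-D3(BJ)/def2-SVP in the gas phase lies 1.8 kcal/mol under the calculated value and counts as a hit.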